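`Fc1c(F)c(F)c([C:8]#[N+:7][S-:2])c(F)c1F.C[C:6]#[C:9]Br>>C[c:6]1[s:2][n:7][c:8](-c2c(F)c(F)c(F)c(F)c2F)[c:9]1Br`

`Fc1ccccc1[C:8]#[N+:7][S-:2].C[C:6]#[C:9]Br>>C[c:6]1[s:2][n:7][c:8](-c2ccccc2F)[c:9]1Br`

The two reactions drawn here belong to one class: read from left to right, each is a 1,3-dipolar cycloaddition of a nitrile sulfide to an alkyne.

One change between the two: the benzene ring on C8. In the pentafluorophenyl member all five of its free ring carbons carry fluorine. In the 2-fluorophenyl member one ring carbon next to the attachment point carries fluorine and the other four carry hydrogen. The ring is bonded directly to C8, an atom that gains a bond, so the varied group sits on a reacting atom.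

The rest of the drawing is common to both members. In the nitrile sulfide, C8 is triple-bonded to N7 and N7 is singly bonded to S2, with a formal plus on N7 and a formal minus on S2. The partner is the same alkyne in both: C6 carries a methyl group, C9 carries bromine, and a triple bond joins these two carbons.

Two bonds form: C8-C9, which ties the ring-bearing end of the dipole to the bromine-bearing carbon, and S2-C6, which ties the sulfur end to the methyl-bearing carbon. No bond breaks in the drawing; the carbon-nitrogen and carbon-carbon triple bonds of the reactants both end up as ring bonds.

Each product is a five-membered ring, an isothiazole, with sulfur and nitrogen adjacent. Going round it, the atoms run S2, N7, C8, C9, C6. C6 keeps the methyl group, C9 the bromine, and C8 the benzene ring of its member.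

No lower barrier is named where the two lie within 1.0 kcal/mol; the barriers are given in electronic energy, all of them at B3LYP-D3(BJ)/def2-SVP; both media use one set of geometries, optimised in the gas phase; a barrier means, for both members, the height above the separated molecules.

For the pentafluorophenyl member the barrier in the gas phase is 7.6 kcal/mol, for the 2-fluorophenyl member it is 8.8 kcal/mol; the pentafluorophenyl member's is the lower by 1.2 kcal/mol.

In a conductor-like polarizable continuum model of toluene one finds a barrier of 8.7 kcal/mol for the pentafluorophenyl member and of 9.9 kcal/mol for the 2-fluorophenyl member: the pentafluorophenyl member has the lower barrier, by 1.2 kcal/mol.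

Going from the gas phase to the conductor-like model of toluene, the barrier of the pentafluorophenyl member moves by +1.1 kcal/mol, that of the 2-fluorophenyl member by +1.1 kcal/mol: taken as the 2-fluorophenyl member's barrier less the pentafluorophenyl member's, the gap is +1.2 kcal/mol before the change and after, the same to the tenth.

Across 383 counted pairs of 291 reactions in this class, a single barrier moves by a median of 1.2 kcal/mol, the gap of a pair by a median of 0.1 kcal/mol, signs left aside; eight of ten gaps stay within 0.3 kcal/mol; taken over the 134 pairs whose gap is called in the gas phase: the same order in the conductor-like model of toluene in 121, the other order in none, too close to call in 13; this pair is one of those counted.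

With a further pair of the class in view, the gap in the conductor-like model of toluene is estimated as the gap in the gas phase, plus or minus 0.3 kcal/mol in eight cases of ten; a barrier by itself moves by 1.2 kcal/mol in the median, at least twice as far as a gap (0.1 kcal/mol); what is counted is what the change of medium does to a pair's gap, not the error of the continuum model.

Here the gap moves by 0.0 kcal/mol, which is within the allowance of 0.3 kcal/mol; the pair's order holds: the pentafluorophenyl member has the lower barrier in the gas phase and in the conductor-like model of toluene.

How often such an estimate holds was counted on some computed cases of the class; for further cases it may hold less often.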